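Start with the groups on the reacting atoms, which you read off this drawing: `CC(C)C[C@@:9]1(C)[CH:8]=[CH:7][CH2:6][S:4]1(=O)=O>>CC(C)C/[C:9](C)=[CH:8]/[CH:7]=[CH2:6].O=[S:4]=O`. The step drawn here, read from left to right, is a cheletropic loss of sulfur dioxide from a 3-sulfolene to a diene. What is the reactant? It is a five-membered ring of S4, C9, C8, C7 and C6, with two oxygens doubly bonded to S4. What sits on C9? Besides its ring bonds to S4 and C8, it carries a methyl group and an isobutyl group, and the drawing fixes its configuration. And on C6? Two hydrogens, with C7 as its ring neighbour. C8 and C7 each carry one hydrogen and share the ring's double bond. Which bonds break? C9-S4 breaks and C6-S4 breaks, and S4 leaves with its two oxygens as sulfur dioxide. C9, C8, C7 and C6 make up the open-chain diene. In it, C9-C8 rises to a double bond, C7-C6 rises to a double bond, and C8-C7 drops to a single bond. C6 is now a methylene end. Every barrier here is an electronic energy at B3LYP-D3(BJ)/def2-SVP; barriers are heights above the reactant at its lowest located minimum; a solvent model enters by single points alone, on the geometries optimised in the gas phase. This step has a barrier of 22.5 kcal/mol in the gas phase and one of 22.7 kcal/mol in a conductor-like polarizable continuum model of toluene: the change of medium shifts the barrier by +0.2 kcal/mol. With 494 steps of this class counted, the same change of medium shifts the barrier by +0.7 kcal/mol in the median, and by +0.1 kcal/mol to +1.2 kcal/mol in eight of ten; this step, itself counted, lies within that span. Should a further step of the class come up, the class's rule gives that step's barrier in the conductor-like model of toluene as the one in the gas phase plus 0.7 kcal/mol; the margin on that is 0.6 kcal/mol, the farthest that the span runs from its median; the margin is on the shift alone, not on how true the continuum model is; with 0.6 kcal/mol of margin on 0.7 kcal/mol, eight cases of ten share the sign of the shift, while its size runs from +0.1 kcal/mol to +1.2 kcal/mol. With this step's own numbers the rule reads 22.5 kcal/mol plus 0.7 kcal/mol, or 23.2 kcal/mol; in the conductor-like model of toluene the calculation finds 22.7 kcal/mol, a distance of 0.5 kcal/mol, inside the margin; had nothing been added, only 0.2 kcal/mol would lie between the two: this step is served better without the rule. This step's gas-phase barrier is better taken from ωB97M-V/def2-TZVP, which on the same geometries gives 36.0 kcal/mol.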